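Let us start with what is drawn. In `COC(=O)[c:7]1o[cH:6][cH:9][cH:5]1` the ester group sits on C7, a ring carbon next to the ring oxygen, and C6 on the other side of that oxygen carries hydrogen. In `COC(=O)C[CH:8]=[O:3]` the aldehyde carbon C8 carries a methylene arm that ends in an ester group, and O3 is the carbonyl oxygen. We write the step on the board as `COC(=O)[c:7]1o[cH:6][cH:9][cH:5]1.COC(=O)C[CH:8]=[O:3]>>COC(=O)C[C@@H:8]1[C@@:7]2(C(=O)OC)O[C@H:6]([CH:9]=[CH:5]2)[O:3]1`. The step drawn here, read from left to right, is a hetero-Diels-Alder reaction of a diene with a heterodienophile. Two bonds form, C7-C8 and C6-O3. C8-O3 drops to a single bond, C7-C5 and C9-C6 drop to single bonds, and C5-C9 rises to a double bond. At the transition state the reacting atoms form a ring of six atoms, and the path is endo.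

From these structures one would expect a hard step. The forecaster reasoned that the furan ring would give up its special stabilisation. It thought that the strong, polarised carbon-oxygen pi bond would be hard to engage. The forecaster expected the ester on C7 to slow the attack on C8. It guessed a barrier above that of a plain furan and alkene pairing. The forecaster reasoned that the lost stabilisation would nearly cancel the trade of two pi bonds for two sigma bonds. It expected an exothermic reaction.

Before any energy goes on the board, we fix the convention: unless something else is named, barriers are counted from the separated molecules and given in electronic energy, in the gas phase, at ωB97M-V/def2-TZVP//B3LYP-D3(BJ)/def2-SVP. The calculation gives a barrier of 20.9 kcal/mol in electronic energy above the separated molecules at ωB97M-V/def2-TZVP//B3LYP-D3(BJ)/def2-SVP in the gas phase. The blind forecast of 28.0 kcal/mol for the barrier in electronic energy above the separated molecules at ωB97M-V/def2-TZVP//B3LYP-D3(BJ)/def2-SVP in the gas phase was 7.1 kcal/mol too high.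

Now we go through the kinds of energy. With zero-point energy in, we have a barrier of 23.0 kcal/mol in electronic energy with zero-point energy above the separated molecules at ωB97M-V/def2-TZVP//B3LYP-D3(BJ)/def2-SVP in the gas phase. Enthalpy comes next, with a barrier of 22.0 kcal/mol in enthalpy above the separated molecules at ωB97M-V/def2-TZVP//B3LYP-D3(BJ)/def2-SVP in the gas phase. The harmonic free energy brings us to a barrier of 38.1 kcal/mol in free energy (harmonic, 1 atm) above the separated molecules at ωB97M-V/def2-TZVP//B3LYP-D3(BJ)/def2-SVP in the gas phase. The treatment of low modes after Grimme places each vibration's entropy between that of a harmonic oscillator and that of a free rotor, the softer the vibration, the closer to the rotor, while zero-point energy and enthalpy stay harmonic. We then write a barrier of 38.3 kcal/mol in free energy (low modes after Grimme, 1 atm) above the separated molecules at ωB97M-V/def2-TZVP//B3LYP-D3(BJ)/def2-SVP in the gas phase. Moving the standard state brings a barrier of 36.4 kcal/mol in free energy (low modes after Grimme, 1 M) above the separated molecules at ωB97M-V/def2-TZVP//B3LYP-D3(BJ)/def2-SVP in the gas phase.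

Up to here the count starts at the separated molecules. The two partners can also start from their complex, and from there we find a barrier of 29.9 kcal/mol in electronic energy above the complex of the two partners at ωB97M-V/def2-TZVP//B3LYP-D3(BJ)/def2-SVP in the gas phase. Counted from the complex of the two partners the barrier in electronic energy at B3LYP-D3(BJ)/def2-SVP in the gas phase is 12.5 kcal/mol higher than counted from the separated molecules. One caution: in a basis of this size each partner borrows the other's basis functions once the two are close, which lowers the complex and the transition state by a few kcal/mol against the separated molecules (basis-set superposition). In free energy the same zero gives a barrier of 32.6 kcal/mol in free energy (low modes after Grimme, 1 M) above the complex of the two partners at ωB97M-V/def2-TZVP//B3LYP-D3(BJ)/def2-SVP in the gas phase.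

Now we turn to the product, `COC(=O)C[C@H]1O[C@H]2C=C[C@]1(C(=O)OC)O2`. We write down a reaction energy of 1.2 kcal/mol in electronic energy between the separate, relaxed molecules of the two sides at ωB97M-V/def2-TZVP//B3LYP-D3(BJ)/def2-SVP in the gas phase. For that balance, the blind forecast of -5.0 kcal/mol for the reaction energy in electronic energy between the separate, relaxed molecules of the two sides at ωB97M-V/def2-TZVP//B3LYP-D3(BJ)/def2-SVP in the gas phase was 6.2 kcal/mol too low. The path itself has a reaction energy of 10.1 kcal/mol in electronic energy between the minima at the two ends of the path at ωB97M-V/def2-TZVP//B3LYP-D3(BJ)/def2-SVP in the gas phase. A last entry is a reaction energy of 17.8 kcal/mol in electronic energy between the minima at the two ends of the path at B3LYP-D3(BJ)/def2-SVP in the gas phase.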